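`CC(=O)c1cccc(-[c:2]2[n:3][s:5][c:4](=O)[o:8]2)c1>>CC(=O)c1cccc([C:2]#[N+:3][S-:5])c1.O=[C:4]=[O:8]`

`CCOc1cccc(-[c:2]2[n:3][s:5][c:4](=O)[o:8]2)c1>>CCOc1cccc([C:2]#[N+:3][S-:5])c1.O=[C:4]=[O:8]`

As drawn, from left to right, either reaction is a loss of carbon dioxide from a 1,3,4-oxathiazol-2-one to a nitrile sulfide.

The single change between the two structures is one group on the benzene ring: the acetyl member carries an acetyl group, a carbonyl carbon bearing a methyl group, and the ethoxy member carries an ethoxy group, an oxygen bearing an ethyl group. Each reactant is a benzene ring with two substituents, this group and a five-membered heterocycle. Around the heterocycle, C2 is bonded to N3, N3 to S5, S5 to C4, C4 to O8, and O8 to C2; C4 also carries a carbonyl oxygen, and C2 is the atom attached to the benzene ring. In both reactions, two bonds of this ring break, C2-O8 and S5-C4, and no bond forms between atoms that were unbonded. As drawn, C2-N3 rises to a triple bond and C4-O8 rises to a double bond. The changed group stands meta to the benzene carbon bearing C2, two ring bonds from that carbon: it sits on no reacting atom and next to none, but further off. The products are carbon dioxide, built from C4, O8 and the carbonyl oxygen, and an aryl nitrile sulfide, in which the chain of C2, N3 and S5 stays on the benzene ring, with a formal positive charge on N3 and a formal negative charge on S5.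

No lower barrier is named where the two lie within 1.0 kcal/mol; for either member a barrier is the height above the reactant at its lowest located minimum; both kinds of energy rest on the geometries computed at B3LYP-D3(BJ)/def2-SVP, and the harmonic frequencies are computed there too; the numbers compared are barriers at B3LYP-D3(BJ)/def2-SVP in the gas phase; the zero-point-corrected energy is the electronic energy plus the zero-point energy of the harmonic vibrations. In electronic energy one finds a barrier of 34.7 kcal/mol for the acetyl member and of 33.1 kcal/mol for the ethoxy member, a gap of 1.6 kcal/mol with the ethoxy member as the lower. In the zero-point-corrected energy the calculation gives 32.6 kcal/mol for the acetyl member and 31.0 kcal/mol for the ethoxy member; the ethoxy member's is the lower by 1.6 kcal/mol. Going from electronic energy to the zero-point-corrected energy, the barrier of the acetyl member moves by -2.1 kcal/mol, that of the ethoxy member by -2.1 kcal/mol; the gap, the ethoxy member's barrier less the acetyl member's, stays at -1.6 kcal/mol: no move, to the tenth. Across 189 counted pairs of 157 reactions in this class, the same change of the kind of energy moves a barrier by 2.1 kcal/mol in the median and a pair's gap by 0.1 kcal/mol, sizes without sign; eight of ten gaps move by 0.1 kcal/mol or less; 73 of the pairs have a gap that is called in electronic energy: in the zero-point-corrected energy the order is kept in 69 of these, turned round in none and too close to call in 4; the count holds this pair too. With a further pair of the class in view, the gap in electronic energy carries over to the zero-point-corrected energy as it is, within 0.1 kcal/mol in eight cases of ten; against a gap's 0.1 kcal/mol, a barrier's own median move is 2.1 kcal/mol: twice as much or more; how true the harmonic treatment is lies outside these numbers. With 0.0 kcal/mol, the move of this pair's gap lies within the 0.1 kcal/mol that eight of ten keep; the order of the two holds, with the ethoxy member the lower in electronic energy as in the zero-point-corrected energy.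

How often such an estimate holds was counted on some computed cases of the class; for further cases it may hold less often.

B3LYP-D3(BJ)/def2-SVP puts the electronic barriers too low: on the same geometries ωB97M-V/def2-TZVP gives 42.3 kcal/mol for the acetyl member and 40.3 kcal/mol for the ethoxy member.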